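The bonds to watch in `CC(=O)C1(C(C)=O)CC[C:5](=[O+:3][O-:1])CC1>>CC(=O)C1(C(C)=O)CC[C:5]2(CC1)[O:3][O:1]2` are C5-O1, which forms, and C5-O3, which drops to a single bond. The step drawn here, read from left to right, is a closure of a carbonyl oxide to a dioxirane. What can you read off the drawing? C5 is a carbon of a six-membered ring, and the ring carbon opposite it bears two acetyl groups, drawn alike on both sides of the arrow. In the reactant, C5 carries O3, which has a formal positive charge, and O3 carries O1, which has a formal negative charge. Where does O1 go? It closes onto C5. The product has a three-membered ring of one carbon and two oxygens, and it has no formal charges.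

The saddle point and the minima on both sides were optimised at B3LYP-D3(BJ)/def2-SVP. Every other level you meet here is a single point on those geometries. You have two questions to keep in mind. How high is the barrier to this closure, and how far does the number differ from one level to the next?

Here the level is B3LYP-D3(BJ)/def2-SVP in the gas phase, energies are told in electronic energy and a barrier is measured from the reactant at its lowest located minimum, save where something else is named. How high is the climb, then? The calculation gives a barrier of 26.1 kcal/mol at B3LYP-D3(BJ)/def2-SVP in the gas phase, in electronic energy, above the reactant at its lowest located minimum. For the step as a whole, you get a reaction energy of -21.1 kcal/mol at B3LYP-D3(BJ)/def2-SVP in the gas phase, in electronic energy, between the reactant and the product, each at its lowest located minimum.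

Now for the other levels, beginning with M06-2X/6-31G(d). What barrier do you get there? This single point yields a barrier of 26.9 kcal/mol at M06-2X/6-31G(d)//B3LYP-D3(BJ)/def2-SVP in the gas phase, in electronic energy, above the reactant at its lowest located minimum. Its figure for the whole step is a reaction energy of -30.0 kcal/mol at M06-2X/6-31G(d)//B3LYP-D3(BJ)/def2-SVP in the gas phase, in electronic energy, between the reactant and the product, each at its lowest located minimum. And the shift? In electronic energy in the gas phase, the change from B3LYP-D3(BJ)/def2-SVP to M06-2X/6-31G(d)//B3LYP-D3(BJ)/def2-SVP moves the barrier, counted from the reactant at its lowest located minimum, by 0.8 kcal/mol: the two values count as about the same.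

Stay with that functional and turn to another basis set, which brings you to M06-2X/6-311+G(d,p). Here the barrier comes out as a barrier of 26.2 kcal/mol at M06-2X/6-311+G(d,p)//B3LYP-D3(BJ)/def2-SVP in the gas phase, in electronic energy, above the reactant at its lowest located minimum. The whole step comes to a reaction energy of -26.8 kcal/mol at M06-2X/6-311+G(d,p)//B3LYP-D3(BJ)/def2-SVP in the gas phase, in electronic energy, between the reactant and the product, each at its lowest located minimum. In electronic energy in the gas phase, the change from B3LYP-D3(BJ)/def2-SVP to M06-2X/6-311+G(d,p)//B3LYP-D3(BJ)/def2-SVP moves the barrier, counted from the reactant at its lowest located minimum, by 0.1 kcal/mol: the two values count as about the same.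

Two levels remain, and each brings a functional of its own. Take PBE0-D3(BJ)/def2-TZVP next. The single point there yields a barrier of 25.7 kcal/mol at PBE0-D3(BJ)/def2-TZVP//B3LYP-D3(BJ)/def2-SVP in the gas phase, in electronic energy, above the reactant at its lowest located minimum. For the whole step, you read a reaction energy of -23.0 kcal/mol at PBE0-D3(BJ)/def2-TZVP//B3LYP-D3(BJ)/def2-SVP in the gas phase, in electronic energy, between the reactant and the product, each at its lowest located minimum. In electronic energy in the gas phase, the change from B3LYP-D3(BJ)/def2-SVP to PBE0-D3(BJ)/def2-TZVP//B3LYP-D3(BJ)/def2-SVP moves the barrier, counted from the reactant at its lowest located minimum, by 0.4 kcal/mol: the two values count as about the same.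

What about the last one, ωB97X-D/def2-TZVP? You find a barrier of 25.5 kcal/mol at ωB97X-D/def2-TZVP//B3LYP-D3(BJ)/def2-SVP in the gas phase, in electronic energy, above the reactant at its lowest located minimum. Beside it stands a reaction energy of -23.8 kcal/mol at ωB97X-D/def2-TZVP//B3LYP-D3(BJ)/def2-SVP in the gas phase, in electronic energy, between the reactant and the product, each at its lowest located minimum. In electronic energy in the gas phase, the change from B3LYP-D3(BJ)/def2-SVP to ωB97X-D/def2-TZVP//B3LYP-D3(BJ)/def2-SVP moves the barrier, counted from the reactant at its lowest located minimum, by 0.6 kcal/mol: the two values count as about the same.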